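In `CC[C:3]1=[CH:7][CH2:9][S:4](=O)(=O)[C@H:5]1c1ccccc1>>CC/[C:3]([CH:7]=[CH2:9])=[CH:5]\c1ccccc1.O=[S:4]=O` two bonds have to break, C9-S4 and C5-S4, and no pair of atoms that stands apart in the reactant has to be joined. What has to be made is double-bond order from the bonds already present: C9-C7 rises to a double bond, C3-C5 rises to a double bond, and C7-C3 drops to a single bond.

The step drawn here, read from left to right, is a cheletropic loss of sulfur dioxide from a 3-sulfolene to a diene.

What is the reactant? It is `CC[C:3]1=[CH:7][CH2:9][S:4](=O)(=O)[C@H:5]1c1ccccc1`, a five-membered ring of C3, C7, C9, S4 and C5. C3 and C7 carry the one double bond of the ring. S4 lies between C9 and C5 and bears two oxygen atoms, each doubly bonded to it.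

What sits at the reacting atoms? C3 bears an ethyl group and has C5 and C7 as its ring neighbours. C7 bears one hydrogen atom. C9 is a methylene carbon, with two hydrogen atoms. C5 bears one hydrogen atom and a phenyl ring, and it is a stereocentre with a defined configuration as drawn. The two carbon atoms on S4 are therefore unlike: one is a plain methylene, and the other holds the aryl substituent.

What comes out of the ring? S4 departs with both of its oxygen atoms as `O=S=O`. The carbon part is the open chain `CC/[C:3]([CH:7]=[CH2:9])=[CH:5]\c1ccccc1`, in which C9 is a terminal methylene and C5 is a stereocentre no longer. Across C3-C5, the phenyl ring and the ethyl group stand cis as drawn.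

Both barriers are electronic energies in the gas phase, counted from the reactant at its lowest located minimum, on geometries from B3LYP-D3(BJ)/def2-SVP. This step's barrier reads 19.3 kcal/mol at B3LYP-D3(BJ)/def2-SVP and 24.0 kcal/mol at B3LYP-D3(BJ)/def2-TZVP, a move by +4.7 kcal/mol. Over 477 steps of the class, computed alike, that change has a median of +5.2 kcal/mol; its middle eight tenths run from +3.7 kcal/mol to +6.3 kcal/mol: this step lies inside that span. Add the class's median to a barrier at B3LYP-D3(BJ)/def2-SVP: in eight of ten or more of these steps the sum lay within 1.5 kcal/mol of the barrier at B3LYP-D3(BJ)/def2-TZVP; on a next step of the class allow for as much. On this step itself 19.3 kcal/mol with the median added gives 24.5 kcal/mol, 0.5 kcal/mol from the 24.0 kcal/mol at B3LYP-D3(BJ)/def2-TZVP: within that allowance. B3LYP-D3(BJ)/def2-TZVP puts this step's barrier too low: on the same geometries ωB97M-V/def2-TZVP gives 32.8 kcal/mol.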